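Notes for later. Start with the drawing: `Clc1ccc(/[CH:2]=[S+:5]/[O-:4])cc1.CS[CH:6]=[CH2:3]>>CS[C@H:6]1[O:4][S:5][C@H:2](c2ccc(Cl)cc2)[CH2:3]1`. On the left partner, C2 carries a chlorophenyl group and one hydrogen, and it is double-bonded to S5. S5 is the middle atom of the unit C2, S5, O4: it bears a formal plus charge, and O4, bonded to it, bears a formal minus charge. On the right partner, C6 carries one hydrogen and the methylthio group, through that group's sulfur, and C3 is the methylene end of the alkene.

As drawn, from left to right, this step is a 1,3-dipolar cycloaddition of a sulfine (a thiocarbonyl oxide) to an alkene.

Now read the product. It holds a ring of five atoms. Going round it: O4, S5, C2, C3, C6, and back to O4. Two bonds form, C2-C3 and O4-C6. The pairing can be read straight off the drawing: the carbon with the chlorophenyl group meets the methylene end, and oxygen meets the carbon with the methylthio group. C6 ends up holding both O4 and the methylthio sulfur. C2-S5 drops to a single bond, and C3-C6 drops to a single bond. The drawn product carries formal charges on none of its atoms, and C2 and C6 are both stereocentres. The path studied here runs through the exo transition state, with the methylthio group as the reference group on the alkene.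

Now the path itself, from the reactant end. Energies are given in electronic energy at B3LYP-D3(BJ)/def2-SVP in the gas phase, unless something else is named, and a barrier is counted from the complex of the two partners. Bond orders are Wiberg bond orders in the IAO basis. Take the two pairs of atoms that have to meet, C2 with C3 and O4 with C6: at 1% of the stretch of the path in which the bonds change the electronic energy at B3LYP-D3(BJ)/def2-SVP in the gas phase is 6.5 kcal/mol above the complex of the two partners, with C2-C3 at 2.65 Å (bond order 0.07), O4-C6 at 2.75 Å (0.04).

Do the two new bonds change together or one after the other? Along the path C2-C3 changes before O4-C6. For the timing of each, C2-C3 reaches half of its change at 40% of the stretch of the path in which the bonds change, and O4-C6 reaches half of its change at 66% of that stretch. The path has a single stage.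

Where does the transition state lie? The transition state lies at 40% of the stretch of the path in which the bonds change.

How high is the barrier? The calculation gives a barrier of 13.7 kcal/mol in electronic energy above the complex of the two partners at B3LYP-D3(BJ)/def2-SVP in the gas phase. Beside it stands a barrier of 18.8 kcal/mol in electronic energy above the complex of the two partners at ωB97M-V/def2-TZVP//B3LYP-D3(BJ)/def2-SVP in the gas phase.

How far have C2-C3 and O4-C6 come at the transition state? The two forming bonds have made 35% of their change in bond order at the transition state, on average: by that measure (under 40% early, over 60% late) it is early; where it lies on the way, in per cent of the stretch, is another measure.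

Now the atoms C2, C3, O4 and C6 at the saddle point: at 40% of the stretch of the path in which the bonds change the electronic energy at B3LYP-D3(BJ)/def2-SVP in the gas phase is 13.7 kcal/mol above the complex of the two partners, with C2-C3 at 2.05 Å (bond order 0.47), O4-C6 at 2.40 Å (0.23). The point at 40% of that stretch is not the path's end: its energy stands 46.1 kcal/mol above the minimum at the product end of the path. The step has a reaction energy of -32.4 kcal/mol in electronic energy between the minima at the two ends of the path at B3LYP-D3(BJ)/def2-SVP in the gas phase.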